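`C=C/[CH:6]=[N+:3](/C)[CH2-:1].C/[CH:7]=[CH:8]/OC(F)(F)F`

Two bonds have to be made, C6-C7 and C1-C8, in `C=C/[CH:6]=[N+:3](/C)[CH2-:1].C/[CH:7]=[CH:8]/OC(F)(F)F>>C=C[C@@H:6]1[N:3](C)[CH2:1][C@H:8](OC(F)(F)F)[C@H:7]1C`. C6-N3 drops to a single bond, and C7-C8 drops to a single bond as well. C6 carries the vinyl group, N3 a methyl group, C7 a methyl group and C8 the trifluoromethoxy group, and C1 is a methylene end. The new ring holds C6, N3, C1, C8 and C7, five atoms in all. The step drawn here, read from left to right, is a 1,3-dipolar cycloaddition of an azomethine ylide to an alkene. The saddle point studied here is the endo one, with methyl as the reference group.

Two questions stay open. How high is that saddle point above its starting molecules, and does one number describe it? What happens to the figure when the kind of energy changes, and what happens when the count begins somewhere else?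

For all that comes next, unless the sentence names something else, read every energy as electronic energy at ωB97M-V/def2-TZVP on geometries from B3LYP-D3(BJ)/def2-SVP in the gas phase and every barrier as measured from the separated molecules. The calculation gives the step a 2.3 kcal/mol barrier at ωB97M-V/def2-TZVP//B3LYP-D3(BJ)/def2-SVP in the gas phase, in electronic energy, above the separated molecules. That figure opens a series of corrections. Zero-point motion enters next and brings a 4.0 kcal/mol barrier at ωB97M-V/def2-TZVP//B3LYP-D3(BJ)/def2-SVP in the gas phase, in electronic energy with zero-point energy, above the separated molecules. Then comes a 3.3 kcal/mol barrier at ωB97M-V/def2-TZVP//B3LYP-D3(BJ)/def2-SVP in the gas phase, in enthalpy, above the separated molecules. The series moves on to a 17.1 kcal/mol barrier at ωB97M-V/def2-TZVP//B3LYP-D3(BJ)/def2-SVP in the gas phase, in free energy (harmonic, 1 atm), above the separated molecules. Read as a shift, at B3LYP-D3(BJ)/def2-SVP in the gas phase, free energy (harmonic, 1 atm) in place of electronic energy raises the barrier, counted from the separated molecules, by 14.8 kcal/mol. A different treatment of the low modes brings a 17.8 kcal/mol barrier at ωB97M-V/def2-TZVP//B3LYP-D3(BJ)/def2-SVP in the gas phase, in free energy (low modes after Grimme, 1 atm), above the separated molecules.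

The standard state of a free energy for dissolved species is a reference concentration shared by every species, in place of a reference pressure. On that reference the step carries a 15.2 kcal/mol barrier at ωB97M-V/def2-TZVP//B3LYP-D3(BJ)/def2-SVP in the gas phase, in free energy (harmonic, 1 M), above the separated molecules. The low-mode treatment on the same reference brings a 15.9 kcal/mol barrier at ωB97M-V/def2-TZVP//B3LYP-D3(BJ)/def2-SVP in the gas phase, in free energy (low modes after Grimme, 1 M), above the separated molecules.

Every count so far began at the separated molecules. The two partners also meet in a complex, the minimum at the reactant end of the path, and that complex is a starting point of its own. How high is the saddle point from there? The climb from that minimum is an 8.1 kcal/mol barrier at ωB97M-V/def2-TZVP//B3LYP-D3(BJ)/def2-SVP in the gas phase, in electronic energy, above the complex of the two partners. For the free energy on the concentration reference the climb is an 11.1 kcal/mol barrier at ωB97M-V/def2-TZVP//B3LYP-D3(BJ)/def2-SVP in the gas phase, in free energy (harmonic, 1 M), above the complex of the two partners. How far apart do the two zeros lie? Counted from the complex of the two partners the barrier in electronic energy at B3LYP-D3(BJ)/def2-SVP in the gas phase is 7.4 kcal/mol higher than counted from the separated molecules. Keep basis-set superposition in mind: with a double-zeta basis, partners that sit close use each other's basis functions, so the complex and the saddle point both come out a few kcal/mol too low relative to the separated molecules.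

The last question is where the step leads. The step shows a -65.3 kcal/mol reaction energy at ωB97M-V/def2-TZVP//B3LYP-D3(BJ)/def2-SVP in the gas phase, in electronic energy, between the minima at the two ends of the path. The same step has a -55.2 kcal/mol reaction energy at B3LYP-D3(BJ)/def2-SVP in the gas phase, in electronic energy, between the minima at the two ends of the path.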